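The cyclobutyl member: `C[C:9](=O)[O:8]/[CH:3]=[CH:1]\[C:4](C1CCC1)=[O:5]>>C[C:9](=O)[O:5]/[C:4](C1CCC1)=[CH:1]\[CH:3]=[O:8]`. The 2-pyridyl member: `C[C:9](=O)[O:8]/[CH:3]=[CH:1]\[C:4](c1ccccn1)=[O:5]>>C[C:9](=O)[O:5]/[C:4](c1ccccn1)=[CH:1]\[CH:3]=[O:8]`. As drawn, from left to right, either reaction is a 1,5-shift of an acyl group between the two oxygens of an enol ester of a 1,3-dicarbonyl compound.

One group separates the two molecules, the one on C4: a cyclobutyl group in the cyclobutyl member, a 2-pyridyl group in the 2-pyridyl member. The cyclobutyl group is a saturated ring of four carbons, joined through one ring carbon. The 2-pyridyl group is a ring of six atoms, five carbons and one nitrogen, joined through the carbon beside the nitrogen. The rest of the drawing is the same in both. An acetyl group sits on O8, and O8 is joined to C3. C3 is double-bonded to C1, C1 is joined to C4, and C4 carries the ketone oxygen O5.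

In both reactions the acetyl carbon C9 changes oxygen: the O5-C9 bond forms and the O8-C9 bond breaks. Along the chain, C3-O8 rises to a double bond, C1-C3 drops to a single bond, C4-C1 rises to a double bond, and O5-C4 drops to a single bond. The changed group therefore stands on a carbon next to O5, the oxygen that receives the acetyl group. No bond to a new neighbour of C4 forms, and the bond from C4 to the group stays intact, though two other bonds of C4 change order. Each product is again an enol ester, with the acetyl group on O5, the varied group on the enol carbon C4, and an aldehyde at C3.

The kind of energy and the medium stay the same throughout: electronic energy, in the gas phase; a gap is called only where it is larger than 1.0 kcal/mol; the energies at both levels rest on the geometries optimised at B3LYP-D3(BJ)/def2-SVP; either member's barrier starts from the reactant at its lowest located minimum. The barriers at B3LYP/def2-SVP are 17.5 kcal/mol for the cyclobutyl member and 16.4 kcal/mol for the 2-pyridyl member; between the two lies a gap of 1.1 kcal/mol, the 2-pyridyl member being the lower. At B3LYP-D3(BJ)/def2-SVP one finds a barrier of 16.8 kcal/mol for the cyclobutyl member and of 14.4 kcal/mol for the 2-pyridyl member: the 2-pyridyl member has the lower one, by 2.4 kcal/mol. The barriers move by -0.7 kcal/mol for the cyclobutyl member and by -2.0 kcal/mol for the 2-pyridyl member between B3LYP/def2-SVP and B3LYP-D3(BJ)/def2-SVP; the gap, the 2-pyridyl member's barrier less the cyclobutyl member's, goes from -1.1 kcal/mol to -2.4 kcal/mol: a move of 1.3 kcal/mol. Among 311 counted pairs that 235 reactions of the class form, the median size of a barrier's move is 0.6 kcal/mol, that of a gap's move 0.2 kcal/mol; 1.0 kcal/mol or less holds for eight of ten gaps; 179 of the pairs have a gap that is called at B3LYP/def2-SVP: at B3LYP-D3(BJ)/def2-SVP the order is kept in 159 of these, turned round in none and too close to call in 20; this pair is among those counted. Where a further pair of the class comes in, the gap at B3LYP-D3(BJ)/def2-SVP is usually found within 1.0 kcal/mol of the gap at B3LYP/def2-SVP; the barriers themselves move at least twice as far: 0.6 kcal/mol in the median against 0.2 kcal/mol; what is counted is how the change of level carries through a pair, not the error of either level. This pair's own move of the gap, 1.3 kcal/mol, lies beyond the 1.0 kcal/mol of eight in ten; and the order stands: the lower barrier is the 2-pyridyl member's at B3LYP/def2-SVP and at B3LYP-D3(BJ)/def2-SVP.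

How often such an estimate holds was counted on some computed cases of the class; for further cases it may hold less often.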